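Notes for later, groups first, read off `[OH+]=C(/[CH:9]=[CH:4]/F)/[CH:7]=[CH:3]/Cl>>OC1=[CH:7][C@H:3](Cl)[C@@H:4](F)[CH+:9]1`: chlorine sits on C3, fluorine sits on C4, and each of these two carbons also carries one hydrogen. The step drawn here, read from left to right, is a Nazarov cyclisation.

The reactant is an open-chain cation with its positive formal charge on oxygen. That oxygen carries one hydrogen and is double-bonded to an unlabelled central carbon. The central carbon holds two arms, and each arm is a carbon-carbon double bond: one runs from C9 to C4, the other from C7 to C3. C9 and C7 stand next to the central carbon, each with one hydrogen and no halogen. C3 and C4 are the outer ends of the arms, with the halogens on them, and these two ends are the atoms that join.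

Three bonds between labelled atoms change, besides the central carbon's bonds to oxygen and to C7. C4-C3 forms, and it is the one new bond between carbons. C4-C9 drops to a single bond. C7-C3 drops to a single bond.

New in the product is a five-membered ring made of the central carbon, C7, C3, C4 and C9. C3 now bears chlorine and hydrogen as a saturated ring carbon, and C4 bears fluorine and hydrogen in the same way; both are drawn with a defined configuration. The central carbon now bears a neutral hydroxyl group and a double bond to C7. The positive formal charge is drawn on C9, which keeps its one hydrogen.

The geometries come from B3LYP-D3(BJ)/def2-SVP; the barriers, electronic energies in the gas phase, count from the reactant at its lowest located minimum. This step's barrier is 29.2 kcal/mol at B3LYP/def2-SVP and 28.0 kcal/mol at B3LYP-D3(BJ)/def2-SVP: it moves by -1.2 kcal/mol. Of its class 133 steps are computed alike: for them that move has a median of -1.4 kcal/mol, and eight of ten lie between -2.2 kcal/mol and -0.6 kcal/mol: this step lies inside that span. For a next step of this class computed alike: add the class's median to the barrier at B3LYP/def2-SVP and allow for 0.8 kcal/mol: in eight of ten or more of these steps the sum lay that near the barrier at B3LYP-D3(BJ)/def2-SVP. For this step the sum is 27.8 kcal/mol and the barrier at B3LYP-D3(BJ)/def2-SVP 28.0 kcal/mol: 0.2 kcal/mol apart, within the allowance; without the median added the miss is 1.2 kcal/mol; this step is one of the 133 steps counted.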